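The forecaster thought of an allyl-type dipole with carbon at one end and oxygen at the other. The structures in question are these: `CC[N+:4](=[CH2:3])[O-:7].CO[CH:2]=[CH2:8]>>CC[N:4]1[CH2:3][C@H:2](OC)[CH2:8][O:7]1`.

The step drawn here, read from left to right, is a 1,3-dipolar cycloaddition of a nitrone to an alkene.

Partner A is `[CH2:3]=[N+:4]([O-:7])CC`, which bears C3, N4 and O7, and partner B is `[CH2:8]=[CH:2]OC`, which bears C2 and C8. C3 carries a double bond to N4, and N4 also bears the ethyl group and O7. In partner B, C2 bears the methoxy group and a double bond to C8. C3-C2 forms, and O7-C8 forms. C3-N4 drops to a single bond, and C2-C8 drops to a single bond. The product is a ring of five atoms, made of N4, C3, C2, C8 and O7.

What should each end of the two partners bring to the meeting? The forecaster reasoned that the methoxy oxygen would push density toward C8. C8 would then be the nucleophilic end of partner B, and C2 would carry partial positive character. In partner A, C3 should be the electrophilic end and O7 the nucleophilic one.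

How should such ends pair up? The forecaster judged the pairing to be electronically mismatched. Nucleophilic O7 would meet nucleophilic C8, and electrophilic C3 would meet C2. Strong charge-transfer stabilization should then be muted, and neither forming bond should run far ahead.

What should that mean for the two contacts? The forecaster expected C3-C2 to be slightly the shorter of them. It reasoned that the orbital coefficients on the side of partner A would be larger and that the substituted C2 would help. Both contacts should stay stretched well beyond their final lengths. The transition state should sit about midway between reactants and product.

And the barrier? The forecaster argued that the mismatch would put it above that of a well-matched addition. The unsubstituted C3 and a dipole with little to lose in distortion should keep it in check. The forecaster assumed that the count would start from the complex of the two partners.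

The calculation can now answer these questions one at a time, beginning with the carbon-carbon contact. The optimised transition state has C3-C2 measuring 2.11 Å at the transition state. The forecast of 2.18 Å for C3-C2 turned out 0.07 Å too long, which counts as a hit. The finished ring has C3-C2 measuring 1.54 Å at the product end of the path.

What of the contact through oxygen? The same optimised structure has O7-C8 measuring 2.07 Å at the transition state. The forecast of 2.27 Å for O7-C8 turned out 0.20 Å too long. In the finished ring there stands O7-C8 measuring 1.42 Å at the product end of the path.

How far have the forming bonds come? For this question, bond orders are Wiberg bond orders in the IAO basis and charges are IAO charges, at B3LYP-D3(BJ)/def2-SVP. At the saddle point, the bond order of C3-C2 at the transition state, 0.44, and that of O7-C8, 0.39, are about the same. C3-C2 has made 45% of its change in bond order at the transition state, and O7-C8 has made 40% of its change in bond order. The two forming bonds have made 43% of their change in bond order on average, and the structure has a synchronicity of 0.95 at the transition state. The blind forecast that the transition state would be central holds: the transition state is central. Along the path the bonds change in one stage.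

What has become of the bonds already present in the partners? The saddle point has a C3-N4 bond order of 1.32 at the transition state, a C2-C8 bond order of 1.44 and an N4-O7 bond order of 1.21.

Has charge passed between the partners by this point? Partner B has given up 0.04 e of charge at the transition state, and partner A has taken up 0.04 e of charge at the transition state.

And the frontier orbitals of the two partners? The gap from the HOMO of partner A to the LUMO of partner B at B3LYP-D3(BJ)/def2-SVP, 6.9 eV, is larger than the gap from the HOMO of partner B to the LUMO of partner A at B3LYP-D3(BJ)/def2-SVP, 5.7 eV.

That leaves the energies, the last question to settle. For these, here the level is ωB97M-V/def2-TZVP//B3LYP-D3(BJ)/def2-SVP in the gas phase, energies are told in electronic energy with zero-point energy and a barrier is measured from the complex of the two partners, save where something else is named. Closing the ring comes with a reaction energy that comes to -19.3 kcal/mol between the minima at the two ends of the path, in electronic energy with zero-point energy at ωB97M-V/def2-TZVP//B3LYP-D3(BJ)/def2-SVP in the gas phase. For the climb itself, the calculation gives a barrier that comes to 25.4 kcal/mol above the complex of the two partners, in electronic energy with zero-point energy at ωB97M-V/def2-TZVP//B3LYP-D3(BJ)/def2-SVP in the gas phase. The blind forecast of 14.5 kcal/mol for the barrier in electronic energy with zero-point energy above the complex of the two partners at ωB97M-V/def2-TZVP//B3LYP-D3(BJ)/def2-SVP in the gas phase turned out 10.9 kcal/mol too low.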